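Bonds to make and break in `C[C:8](=O)[C@@H:1](N)[CH2:4][C:9](N)=O>>N[CH:1]=[CH2:4].C[C:8](=O)[C:9](N)=O`: C9-C8 to make, C1-C8 and C4-C9 to break, and C1-C4 to become a double bond. A carbon-carbon bond forms, two carbon-carbon bonds break and a carbon-carbon single bond becomes a double bond: this step and the other members of its class, steps that start from one molecule, taken from two public data sets and computed anew, share this pattern of bonds. The sorting looks at the changing bonds and at which of them share an atom, at nothing beyond in the molecule; the members hold up to 10 non-hydrogen atoms.

Note to self, start with the reactant: one open chain, and the stretch that matters reads C8, C1, C4, C9. C8 is a ketone carbon, bearing its carbonyl oxygen and a methyl group. C1 is the stereocentre, with an amino group and one hydrogen. C4 is a methylene with two hydrogens. C9 is a primary amide carbon, with its carbonyl oxygen and its amino group. The two ends of the stretch are carbonyl carbons, and the two inner atoms are saturated. C1-C8 breaks, C4-C9 breaks, and the new bond C9-C8 joins the two ends. At the saddle point the reacting atoms C1, C4, C9 and C8 form a ring of four atoms. Two molecules come out of the one. In vinylamine, `[CH2:4]=[CH:1]N`, C1-C4 rises to a double bond, and C1 is a stereocentre no longer. In the keto amide `C[C:8](=O)[C:9](N)=O`, the ketone carbon C8 now bears the amide carbon C9 directly.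

One level throughout, B3LYP-D3(BJ)/def2-SVP, gas phase, geometries and harmonic frequencies included; in this class one molecule passes through the saddle point; each barrier is taken from the minimum at the reactant end of the path. The zero-point energy is the vibrational energy left at absolute zero; the saddle point's share less the starting point's is added to the electronic barrier. This step's barrier goes from 78.1 kcal/mol in electronic energy to 75.4 kcal/mol with zero-point energy: by -2.7 kcal/mol. 406 of this class's steps give a median correction of -2.8 kcal/mol; their middle four fifths span -3.8 kcal/mol to -2.0 kcal/mol; the step told here lies inside that range. With only the electronic barrier of a further step in hand: take off 2.8 kcal/mol, keep 1.0 kcal/mol as margin; at least four of five counted steps lay inside. For this step the median correction gives 75.3 kcal/mol, the computed barrier 75.4 kcal/mol: a gap of 0.1 kcal/mol, inside the margin.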